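`CO[C:1](=[CH2:6])/[CH:4]=[CH:2]/C.C[C:5]#[C:3]C#N>>CO[C:1]1=[CH:4][C@@H:2](C)[C:3](C#N)=[C:5](C)[CH2:6]1`

`CO[C:1](=[CH2:6])/[CH:4]=[CH:2]/OC(C)=O.C[C:5]#[C:3]C#N>>CO[C:1]1=[CH:4][C@H:2](OC(C)=O)[C:3](C#N)=[C:5](C)[CH2:6]1`

Read from left to right, both reactions drawn here are of one class: each is a Diels-Alder reaction with an alkyne as the dienophile.

The single change between the two structures is the group on C2: the methyl member has a methyl group there, and the acetoxy member has an acetoxy group, attached to C2 through its single-bonded oxygen. C2 gains a bond in the reaction, so the changed group sits directly on a reacting atom. The rest of the diene is common to both members: a chain of four carbons runs C6, C1, C4, C2, with a methylene end at C6, a double bond from C6 to C1, a methoxy group on C1 and a double bond from C4 to C2. The alkyne is the same molecule in both reactions, with a methyl group on C5, a triple bond from C5 to C3 and a cyano group on C3. Two bonds form in each reaction, C6-C5 and C2-C3, and none breaks. C6-C1 drops to a single bond, C4-C2 drops to a single bond, C1-C4 rises to a double bond, and C5-C3 drops to a double bond. Each product has a six-membered carbon ring, running C1, C4, C2, C3, C5, C6, with double bonds at C1-C4 and C5-C3. The ring keeps the methoxy group on C1, the cyano group on C3 and the methyl group on C5, and C2 bears the methyl or acetoxy group of its member.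

The level and the medium stay the same throughout: B3LYP-D3(BJ)/def2-SVP, in the gas phase; at 1.0 kcal/mol or less a gap counts as too close to call; both members' barriers are counted from the separated molecules; no structure is optimised anew for the other kind of energy: geometries and harmonic frequencies are those of B3LYP-D3(BJ)/def2-SVP; 298.15 K and 1 atm, ideal gas, are the conditions of the free energies; the free energy, unlike the electronic energy, counts that two separate molecules give up free motion to reach one saddle point.

In electronic energy the calculation gives 14.4 kcal/mol for the methyl member and 12.6 kcal/mol for the acetoxy member; between the two lies a gap of 1.8 kcal/mol, the acetoxy member being the lower.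

In free energy, the methyl member has a barrier of 27.8 kcal/mol and the acetoxy member one of 26.8 kcal/mol: 1.0 kcal/mol apart, and so too close to call.

Going from electronic energy to free energy, the barrier of the methyl member moves by +13.4 kcal/mol, that of the acetoxy member by +14.2 kcal/mol; the acetoxy member's barrier less the methyl member's makes a gap of -1.8 kcal/mol before the change and of -1.0 kcal/mol after, a move of 0.8 kcal/mol.

Among 215 counted pairs that 239 reactions of the class form, a gap moves by 0.4 kcal/mol in the median where a barrier moves by 12.5 kcal/mol (sizes alone), and by 0.7 kcal/mol or less in eight pairs of ten; of the 138 pairs whose gap is called in electronic energy, the order in free energy is the same in 126, the reverse in none and too close to call in 12; this pair is one of those counted.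

Should a further pair of this class come up, the gap in electronic energy carries over to free energy as it is, within 0.7 kcal/mol in eight cases of ten; a single barrier is another matter: its median move, 12.5 kcal/mol, is at least twice the gap's, 0.4 kcal/mol; the 0.7 kcal/mol comes from the spread of the gaps' moves and says nothing of the error of the harmonic treatment.

This pair's gap moves by 0.8 kcal/mol, beyond the allowance of 0.7 kcal/mol; and the order that is called in electronic energy cannot be called in free energy.

How often such an estimate holds was counted on some computed cases of the class; for further cases it may hold less often.

Outside that comparison, on the same geometries, the more reliable ωB97M-V/def2-TZVP gives electronic barriers of 23.2 kcal/mol for the methyl member and 20.8 kcal/mol for the acetoxy member.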